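In the diene `[CH2:4]=[CH:9][C:6](=[CH2:5])F` a fluorine atom sits on the inner carbon C6, while both reacting ends, C4 and C5, are unsubstituted methylene groups. In the partner `[CH2:2]=[CH:8]C(=O)N(C)C` the dimethylamide group stands on C8, and C2 is again a plain methylene end. The drawn product `CN(C)C(=O)[C@H:8]1[CH2:4][CH:9]=[C:6](F)[CH2:5][CH2:2]1` is a six-membered ring. C4-C8 forms and C5-C2 forms. C9-C6 rises to a double bond. C4-C9 drops to a single bond, C6-C5 drops to a single bond, and C8-C2 drops to a single bond. The reacting atoms form a ring of six atoms at the transition state, which is exo, with the amide carbonyl group s-cis to the reacting C8-C2 double bond.

The forecaster reasoned that the dimethylamide group would polarize the alkene only mildly. It reasoned that the nitrogen would give electron density back to the carbonyl group. Fluorine was expected to push and pull at once, so that its net effect on reactivity should be small. The forecaster thought that the s-cis arrangement should help activation. For the reaction energy, the forecaster argued that two pi bonds would be traded for two sigma bonds, and it expected the loss of the amide's conjugation to take something back.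

For what comes next, energies are given in electronic energy at ωB97M-V/def2-TZVP//B3LYP-D3(BJ)/def2-SVP in the gas phase, unless something else is named, and a barrier is counted from the separated molecules. The calculation gives a barrier of 16.7 kcal/mol in electronic energy above the separated molecules at ωB97M-V/def2-TZVP//B3LYP-D3(BJ)/def2-SVP in the gas phase. On the height of the saddle point: the blind forecast of 24.0 kcal/mol for the barrier in electronic energy above the separated molecules at ωB97M-V/def2-TZVP//B3LYP-D3(BJ)/def2-SVP in the gas phase came out 7.3 kcal/mol too high. On the energy of the ring closure: the blind forecast of -38.0 kcal/mol for the reaction energy in electronic energy between the separate, relaxed molecules of the two sides at ωB97M-V/def2-TZVP//B3LYP-D3(BJ)/def2-SVP in the gas phase came out 9.9 kcal/mol too high.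

The same saddle point carries other numbers once the kind of energy changes. According to the calculation, going from electronic energy to electronic energy with zero-point energy raises the barrier by 1.8 kcal/mol. One step on, going from electronic energy to enthalpy moves the barrier by 0.9 kcal/mol, which counts as about the same. With the entropy included, the calculation gives a barrier of 32.0 kcal/mol in free energy (harmonic, 1 atm) above the separated molecules at ωB97M-V/def2-TZVP//B3LYP-D3(BJ)/def2-SVP in the gas phase. In the treatment of low modes after Grimme, the entropy of each vibration is placed between that of a harmonic oscillator and that of a free rotor, closer to the rotor the softer the vibration, while zero-point energy and enthalpy stay harmonic. With this treatment the calculation gives a barrier of 32.4 kcal/mol in free energy (low modes after Grimme, 1 atm) above the separated molecules at ωB97M-V/def2-TZVP//B3LYP-D3(BJ)/def2-SVP in the gas phase. Changing the standard state as well, it gives a barrier of 30.5 kcal/mol in free energy (low modes after Grimme, 1 M) above the separated molecules at ωB97M-V/def2-TZVP//B3LYP-D3(BJ)/def2-SVP in the gas phase.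

There remains the question of where the count begins. For the other starting point the calculation gives a barrier of 19.9 kcal/mol in electronic energy above the complex of the two partners at ωB97M-V/def2-TZVP//B3LYP-D3(BJ)/def2-SVP in the gas phase. In free energy it gives a barrier of 23.7 kcal/mol in free energy (harmonic, 1 atm) above the complex of the two partners at ωB97M-V/def2-TZVP//B3LYP-D3(BJ)/def2-SVP in the gas phase. At the level of the geometry, counted from the complex of the two partners the barrier in electronic energy at B3LYP-D3(BJ)/def2-SVP in the gas phase is 4.5 kcal/mol higher than counted from the separated molecules. The depth of the complex is no sharp number here: in a double-zeta basis close partners borrow each other's basis functions, and that lowers both the complex and the transition state by a few kcal/mol against the separated molecules.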